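The forecaster thought of the silicon atom before anything else. Here is the drawing: `C[SiH:5](C)[CH2:3][C:1](c1ccoc1)=[O:7]>>C[SiH:5](C)[O:7][C:1](c1ccoc1)=[CH2:3]`. On the left, Si5 sits on C3, a methylene carbon next to the carbonyl carbon C1, and it also carries two methyl groups and one hydrogen. C1 bears the oxygen O7 and a furan ring, and that ring is untouched on both sides of the arrow. On the right, Si5 sits on O7. Si5-C3 breaks and Si5-O7 forms, while C3-C1 rises to a double bond and C1-O7 drops to a single bond. The step drawn here, read from left to right, is a 1,3-shift of a silyl group from carbon to oxygen.

The forecaster pictured a cyclic transition state with silicon bound to both C3 and O7. It reasoned that swapping a silicon-carbon bond for a stronger silicon-oxygen bond should give the step its push. The forecaster argued that a tight ring should cost energy, and that silicon would tolerate the extra partner well. The forecaster expected the hydrogen on Si5 to ease the approach of O7 a little. The forecaster judged that the furan ring would help both ends and the transition state to a like degree. The forecaster guessed one figure for the barrier. It expected Si5-C3 to be stretched by a limited amount, and it expected Si5-O7 to be still long beside the finished bond. The forecaster concluded that the transition state would be central.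

Now to the calculation. It locates a saddle point with a single imaginary frequency of 449i cm-1, and the path has a single stage. The reactant has Si5-C3 measuring 1.92 Å at the reactant end of the path. The transition state has Si5-C3 measuring 2.28 Å at the transition state. The forecast of 2.20 Å for Si5-C3 came out 0.08 Å too short, which counts as a hit. On the oxygen side, the transition state has Si5-O7 measuring 1.95 Å. The forecast of 2.10 Å for Si5-O7 came out 0.15 Å too long, which counts as a hit. The product has Si5-O7 measuring 1.69 Å at the product end of the path.

Next come the charges and the bonding. By bond order is meant the Wiberg bond order in the IAO basis, by charge the IAO charge, at B3LYP-D3(BJ)/def2-SVP. At oxygen, the reactant has -0.44 e on O7 at the reactant end of the path and the transition state has -0.54 e on O7 at the transition state. At silicon, the reactant has 0.97 e on Si5 at the reactant end of the path and the transition state has 1.07 e on Si5 at the transition state. The optimised structure has a bond order of 0.41 for Si5-O7 and a bond order of 0.38 for Si5-C3. In the carbon-carbon-oxygen backbone it has a bond order of 1.36 for C3-C1 and a bond order of 1.31 for C1-O7.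

How far have the bonds come? Si5-O7 has made 53% of its change in bond order, and Si5-C3 has made 54% of its change in bond order. The two forming and breaking bonds have made 54% of their change in bond order on average. The same structure has a synchronicity of 0.99 at the transition state. As for where the structure lies along the path, the blind forecast that the transition state would be central holds: the saddle point is central.

That leaves the energy. What follows is electronic energy at ωB97M-V/def2-TZVP on geometries from B3LYP-D3(BJ)/def2-SVP in the gas phase wherever nothing else is named, with each barrier counted from the minimum at the reactant end of the path. The calculation gives a reaction energy of -8.6 kcal/mol in electronic energy between the minima at the two ends of the path at ωB97M-V/def2-TZVP//B3LYP-D3(BJ)/def2-SVP in the gas phase for the step as drawn. A surrounding medium can be tried next. Going from the gas phase to a conductor-like polarizable continuum model of acetonitrile at B3LYP-D3(BJ)/def2-SVP, in electronic energy, raises the barrier, counted from the reactant at its lowest located minimum, by 1.1 kcal/mol. Going from the gas phase to the SMD (solvation model based on density) continuum model of toluene at B3LYP-D3(BJ)/def2-SVP, in electronic energy, moves the barrier, counted from the reactant at its lowest located minimum, by 0.5 kcal/mol, which counts as about the same. The last question is the height of the barrier across the methods tried. With the saddle point and the minima on both sides kept as optimised at B3LYP-D3(BJ)/def2-SVP, the barrier in electronic energy above the minimum at the reactant end of the path in the gas phase comes to 32.1 kcal/mol at B3LYP-D3(BJ)/def2-SVP, 31.0 kcal/mol at M06-2X/6-31G(d), 29.1 kcal/mol at M06-2X/def2-TZVP, 34.0 kcal/mol at ωB97X-D/def2-SVP and 28.5 kcal/mol at ωB97M-V/def2-TZVP. The blind forecast of 30.0 kcal/mol for the barrier in electronic energy above the minimum at the reactant end of the path at ωB97M-V/def2-TZVP//B3LYP-D3(BJ)/def2-SVP in the gas phase came out 1.5 kcal/mol too high, which counts as a hit.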